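We start with the bonds that change, read off the drawing: `FC(F)(F)O[c:7]1[c:8]([O:9][CH2:4][CH:2]=[CH2:1])cc[cH:11][cH:10]1>>FC(F)(F)O[C@:7]1([CH2:1][CH:2]=[CH2:4])[C:8](=[O:9])C=C[CH:11]=[CH:10]1`. On the left we have a benzene ring carrying an allyl ether and, on the neighbouring ring carbon, a trifluoromethoxy group; on the right the allyl group stands on that neighbouring carbon and the ring has become a cyclohexadienone. C7-C1 forms and O9-C4 breaks.

In e, and in the order reactant end of the path, transition state, product end, the labelled atoms bear these IAO charges, at B3LYP-D3(BJ)/def2-SVP: C7 0.12, 0.14, 0.17; C8 0.19, 0.27, 0.34; O9 -0.34, -0.45, -0.39; C4 -0.04, -0.16, -0.28; C2 -0.14, -0.15, -0.12; C1 -0.27, -0.20, -0.22; C11 -0.15, -0.15, -0.15; C10 -0.15, -0.15, -0.13.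

O9 is the ether oxygen between the ring and the allyl group, and C4 is the methylene carbon bonded to it on the left of the drawing; among the labelled atoms C4 and O9 have become more negative on the way to the transition state, by 0.12 e and 0.11 e, more than any other. Of the whole shift in charge on the labelled atoms about half lies before the transition state.

The Wiberg bond orders (IAO basis, at B3LYP-D3(BJ)/def2-SVP) of the bonds that change, again at the reactant end of the path, the transition state and the product end: C7-C1 0.00, 0.34, 0.93; O9-C4 0.92, 0.20, 0.00; C8-O9 1.06, 1.52, 1.81; C4-C2 1.03, 1.58, 1.97; C7-C8 1.33, 1.11, 0.91; C2-C1 1.97, 1.39, 1.03; C10-C7 1.40, 1.25, 1.01; C11-C10 1.44, 1.57, 1.81.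

O9-C4 is the ether bond to the allyl methylene, and C7-C1 joins the terminal alkene carbon to the ring carbon that carries the trifluoromethoxy group; among the bonds that form or break the one furthest along at the transition state is O9-C4, which breaks, at 79% of its change in bond order; the one least far along is C7-C1, which forms, at 37%. Over the bonds that form or break (C7-C1 and O9-C4), and not over those that only change their order, the synchronicity at the transition state comes to 0.64; at 1 all of them would have gone through the same share of their change in bond order.

At C4 we have two changing bonds on the board, the one to O9 and the one to the middle allyl carbon C2; at O9 there are also two, the other being the bond to the ring carbon C8, which is drawn as a carbonyl on the right. Added up over the changing bonds that end at one atom, the Wiberg orders at the reactant end of the path, at the transition state and at the product end come to: C4 (O9-C4 and C4-C2): 1.95, 1.78, 1.97, lowest at the transition state; O9 (O9-C4 and C8-O9): 1.98, 1.72, 1.81, at the transition state neither lowest nor highest by as much as 0.10.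

For this allyl shift onto the ring carbon C7, through a boat-shaped ring of six atoms at the transition state, the calculation gives us a barrier in electronic energy above the reactant at its lowest located minimum at ωB97M-V/def2-TZVP//B3LYP-D3(BJ)/def2-SVP in the gas phase that comes to 44.4 kcal/mol.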